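Let us begin with what the forecaster has in front of it: the structures, the bonds that change, the level and what is asked. It has no energy, no length, no bond order and no charge from the calculation. We put the same drawing on the board, so that we stand where it stood: `Cl[C:1]1=[C:8](C2CCC2)[C@H:3]2CC[C@@H:4]1[C:2]2=[O:7]>>[O+:7]#[C-:2].Cl[C:1]1=[CH:4]CC[CH:3]=[C:8]1C1CCC1`

The step drawn here, read from left to right, is a cheletropic loss of carbon monoxide from a cyclic ketone to a diene.

Let us walk round the drawing. The carbonyl carbon C2 is double bonded to O7 and joined to C3 and to C4. C3 is also bonded to C8, and C4 to C1. C1 and C8 share a double bond. C1 carries the chlorine and C8 the cyclobutyl group. A two-carbon chain of methylene groups links C3 and C4 on the other side. Reading across the arrow, C4-C2 and C3-C2 break, C4-C1 and C8-C3 rise to double bonds, C1-C8 drops to a single bond, C2-O7 rises to a triple bond, and C2 leaves with O7 as carbon monoxide.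

Now the forecaster's reasoning, from those structures alone. The forecaster reasoned that orbital symmetry would allow both bridge bonds to break in one motion. The forecaster judged that a single alkene in the two-carbon bridge would give only moderate help, and it judged the barrier from that. The forecaster thought the chlorine and the cyclobutyl group would make the cleavage a little asynchronous. It expected the bond toward C4 to be the slightly longer one at the transition state because C1 next door carries a polarizable chlorine. The forecaster pictured both bridge bonds stretched beyond a single bond yet short of severed, and it concluded that the transition state would be central.

So we turn to the calculation, and we take the bridge bonds one at a time. On the chlorine side of the board we write C4-C2 at 1.55 Å at the reactant end of the path, and the saddle point has C4-C2 at 2.09 Å at the transition state. The forecast of 2.18 Å for C4-C2 was 0.09 Å too long, which counts as a hit.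

On the cyclobutyl side we write C3-C2 at 1.54 Å at the reactant end of the path, and the saddle point has C3-C2 at 2.09 Å at the transition state. The forecast of 2.12 Å for C3-C2 was 0.03 Å too long, which counts as a hit.

Lengths alone leave open how far the bonding has moved, so we need a second measure. For that question, by bond order is meant the Wiberg bond order in the IAO basis, by charge the IAO charge, at B3LYP-D3(BJ)/def2-SVP. The saddle point shows a bond order of 0.40 for C4-C2 at the transition state and a bond order of 0.40 for C3-C2. Around the carbon frame we find a bond order of 1.36 for C4-C1, a bond order of 1.35 for C8-C3 and a bond order of 1.35 for C1-C8. The departing carbonyl has a bond order of 2.22 for C2-O7.

What about the carbon that leaves? The calculation assigns C2 with a charge of 0.40 e at the reactant end of the path, and then C2 with a charge of 0.19 e at the transition state.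

How far along is the breaking, then? On this measure, the two breaking bonds have made 56% of their change in bond order on average. The blind forecast that the transition state would be central holds: the transition state is central.

What does the path look like as a whole? The path has a single stage, and along the path C3-C2 and C4-C2 change together.

That leaves the energies, and we fix the convention on the board for them: the level is ωB97M-V/def2-TZVP//B3LYP-D3(BJ)/def2-SVP in the gas phase and the energies are given in electronic energy with zero-point energy, unless something else is named; a barrier is counted from the reactant at its lowest located minimum. The balance between the two sides comes to a 4.5 kcal/mol reaction energy in electronic energy with zero-point energy between the separate, relaxed molecules of the two sides at ωB97M-V/def2-TZVP//B3LYP-D3(BJ)/def2-SVP in the gas phase. The climb to the saddle point comes out as a barrier of 36.2 kcal/mol in electronic energy with zero-point energy above the reactant at its lowest located minimum at ωB97M-V/def2-TZVP//B3LYP-D3(BJ)/def2-SVP in the gas phase. The blind forecast of 31.0 kcal/mol for the barrier in electronic energy with zero-point energy above the reactant at its lowest located minimum at ωB97M-V/def2-TZVP//B3LYP-D3(BJ)/def2-SVP in the gas phase was 5.2 kcal/mol too low.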